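In `C[N+:8](C)(C)[N-:5][C:2](=[O:7])[CH2:1]C1OCCO1>>C[N:8](C)C.C1COC([CH2:1][N:5]=[C:2]=[O:7])O1`, the bond to make is C1-N5, and the bonds to break are C1-C2 and N5-N8. As drawn, from left to right, this step is a Curtius-type rearrangement of an N-acyl aminimide, the carbon group passing from the acyl carbon to nitrogen as the tertiary amine leaves. On the left stands a single molecule, `C[N+:8](C)(C)[N-:5][C:2](=[O:7])[CH2:1]C1OCCO1`. N8 carries three methyl groups and a formal positive charge. Its neighbour N5 carries a formal negative charge and has one other partner, C2, the carbonyl carbon, whose double bond goes to O7. C1 is a methylene carbon with two hydrogens, set between C2 and a ring carbon. The ring has five atoms, two oxygens and three carbons, and the carbon between the two oxygens holds one hydrogen and the side chain. On the right stand two neutral molecules, and the atoms of the left side are shared out between them. One is `C[N:8](C)C`, trimethylamine, which holds N8 and its three methyl groups. The other is `[O:7]=[C:2]=[N:5][CH2:1]C1OCCO1`, an isocyanate, which holds C1, C2, N5, O7 and the ring. In the isocyanate, N5 has two partners, C1 and C2, and no charge. C2-N5 rises to a double bond. C2 has just two partners, N5 and O7, with a double bond to each. One set of geometries, optimised at B3LYP-D3(BJ)/def2-SVP, serves both levels; the comparison is of electronic energies in the gas phase; reaction energies are differences between the separate, relaxed molecules of the two sides. At B3LYP-D3(BJ)/def2-SVP this step's reaction energy is -19.6 kcal/mol; at ωB97M-V/def2-TZVP it is -16.1 kcal/mol: a shift of +3.5 kcal/mol. Within the class, over 33 counted steps, the same change of level shifts the reaction energy by +3.1 kcal/mol in the median, by +2.3 kcal/mol to +3.3 kcal/mol in eight of ten; this step is among those counted and lies over that span. Given a further step of the class, add 3.1 kcal/mol to its reaction energy at B3LYP-D3(BJ)/def2-SVP to estimate the one at ωB97M-V/def2-TZVP, give or take 0.8 kcal/mol, as far as that span reaches from the median; the margin tells how well the one level can stand in for the other in this class, not how accurate either is. On this step: -19.6 kcal/mol plus 3.1 kcal/mol gives -16.5 kcal/mol; the value computed at ωB97M-V/def2-TZVP is -16.1 kcal/mol, a gap of 0.4 kcal/mol, inside the margin; taken over unchanged, the value at B3LYP-D3(BJ)/def2-SVP would lie 3.5 kcal/mol from the one at ωB97M-V/def2-TZVP; a step beyond the span's end nearer the median can still lie inside the margin, which is the span's longer side.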